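I start with the drawing: `[BH3-:9][NH3+:8].C[C:5](C)=[N:1]c1c(F)c(F)c(F)c(F)c1F>>[BH2:9][NH2:8].C[CH:5](C)[NH:1]c1c(F)c(F)c(F)c(F)c1F`.

On the left, B9 and N8 are joined. B9 carries H9 and two further hydrogens, and it has a formal minus charge. N8 carries H8 and two further hydrogens, and it has a formal plus charge. That is one partner. The other partner has C5 at its centre. C5 carries two methyl groups and a double bond to N1. N1 bears an aryl ring. That ring carries five fluorine atoms. On the right, C5 holds the former H9 and N1 holds the former H8. B9 and N8 are still joined, each with two hydrogens, and the formal charges are gone.

The step drawn here, read from left to right, is a transfer of two hydrogens from an amine borane to an imine.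

I write down the bond changes. H8-N1 and H9-C5 form. H8-N8 and B9-H9 break. C5-N1 drops to a single bond. H9 goes from B9 to C5. H8 goes from N8 to N1. Two hydrogens move, and I have to track both.

What is open? I want the height of the barrier, its place on the path, and the way the changing bonds keep pace with each other.

I fix my terms now. For the energies, energies are given in electronic energy at B3LYP-D3(BJ)/def2-SVP in the gas phase, unless something else is named, and a barrier is counted from the complex of the two partners. For the bonds, by bond order is meant the Wiberg bond order in the IAO basis.

How high is the barrier? The calculation gives a barrier in electronic energy above the complex of the two partners at B3LYP-D3(BJ)/def2-SVP in the gas phase that comes to 16.2 kcal/mol. Right beside it stands a barrier in electronic energy above the complex of the two partners at ωB97M-V/def2-TZVP//B3LYP-D3(BJ)/def2-SVP in the gas phase that comes to 21.3 kcal/mol.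

Where does the transition state lie? The transition state comes at 38% of the stretch of the path in which the bonds change. Judged by how far the bond changes have come, the transition state is early.

I stop at that point on the path and read the four bonds around H8 and H9. 38% into the stretch of the path in which the bonds change, the electronic energy at B3LYP-D3(BJ)/def2-SVP in the gas phase stands at 16.2 kcal/mol above the complex of the two partners; H8-N1 is 1.44 Å long (bond order 0.33), H9-C5 is 1.41 Å long (0.41), H8-N8 is 1.18 Å long (0.57), B9-H9 is 1.37 Å long (0.52).

Which has come further there, B9-H9 or H8-N8? At the transition state, B9-H9 is further along than H8-N8. And the pair on H9, B9-H9 against H9-C5? B9-H9 and H9-C5 are about equally far along at the transition state. And the pair on H8, how do H8-N8 and H8-N1 stand? H8-N8 and H8-N1 are about equally far along at the transition state.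

Do H8-N1 and H8-N8 change one after the other along the path, or together? Along the path H8-N1 and H8-N8 change together. Along the path the bonds change in one stage.

Where along the stretch are the two bonds to H9 half changed? B9-H9 is half changed at 38% of the stretch of the path in which the bonds change, and H9-C5 is half changed at 40% of that stretch.

I move on along the path and watch H8-N1 and H9-C5. 99% into the stretch of the path in which the bonds change, the electronic energy at B3LYP-D3(BJ)/def2-SVP in the gas phase stands at 12.3 kcal/mol below the complex of the two partners; H8-N1 is 1.02 Å long (bond order 0.85), H9-C5 is 1.11 Å long (0.86), H8-N8 is 2.02 Å long (0.05), B9-H9 is 1.86 Å long (0.07). The point at 99% of that stretch is not the path's end: its energy stands 7.0 kcal/mol above the minimum at the product end of the path. The step carries a -19.3 kcal/mol reaction energy in electronic energy between the minima at the two ends of the path at B3LYP-D3(BJ)/def2-SVP in the gas phase.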